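`CC[c:5]1o[cH:2][cH:3][cH:1]1.Clc1ccccc1[CH:4]=[O:8]`

Two groups sit on the reacting carbons of the furan partner `CC[c:5]1o[cH:2][cH:3][cH:1]1`: an ethyl group on C5 and a hydrogen on C2, the two ring carbons bonded to the ring oxygen. The aldehyde partner brings its carbonyl as C4 and O8, and C4 bears the group that varies: a 2-chlorophenyl group in `Clc1ccccc1[CH:4]=[O:8]`, a 1,3-dioxolan-2-yl group in `C1COC([CH:4]=[O:8])O1`. Drawn for the 2-chlorophenyl member, the reaction is `CC[c:5]1o[cH:2][cH:3][cH:1]1.Clc1ccccc1[CH:4]=[O:8]>>CC[C@:5]12O[C@H:2]([CH:3]=[CH:1]1)[O:8][C@@H:4]2c1ccccc1Cl`. Two bonds form, C5-C4 and C2-O8, in the same step; C4-O8 drops to a single bond and C1-C3 rises to a double bond. The varied group stands on an atom that gains a bond, and the other end of that bond is the ethyl-bearing C5.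

From these structures the forecaster reasoned that the barrier would fall as the carbonyl grew more electrophilic. It reasoned that the two oxygens of the 1,3-dioxolan-2-yl group would withdraw electron density and leave C4 more electrophilic. The forecaster expected the 2-chlorophenyl group to conjugate with the carbonyl and to stabilize the aldehyde before reaction. It argued that the ortho chlorine would blunt this conjugation only in part. The forecaster concluded that the 1,3-dioxolan-2-yl member would have the lower barrier, and it guessed a definite gap between the two.

Throughout, the level is ωB97M-V/def2-TZVP//B3LYP-D3(BJ)/def2-SVP in the gas phase, the energies are given in electronic energy and a barrier is counted from the separated molecules, unless something else is named. As for the two barriers, the blind forecast that the 1,3-dioxolan-2-yl member would have the lower barrier holds: the barrier in electronic energy above the separated molecules at ωB97M-V/def2-TZVP//B3LYP-D3(BJ)/def2-SVP in the gas phase for the 2-chlorophenyl member, 22.2 kcal/mol, is higher than that for the 1,3-dioxolan-2-yl member, 18.0 kcal/mol. On the size of the gap, the blind forecast of 2.0 kcal/mol for the gap by which the 1,3-dioxolan-2-yl member would lie below the other, both barriers taken in electronic energy above the separated molecules at ωB97M-V/def2-TZVP//B3LYP-D3(BJ)/def2-SVP in the gas phase, came out 2.2 kcal/mol too small. In the calculation, the barrier in electronic energy above the separated molecules at ωB97M-V/def2-TZVP//B3LYP-D3(BJ)/def2-SVP in the gas phase of the 1,3-dioxolan-2-yl member lies 4.2 kcal/mol below that of the 2-chlorophenyl member.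

Each member passes through an endo transition state in which the reacting atoms form a ring of six atoms. For what follows, the charges are IAO charges and the bond orders are of Wiberg's kind, in the IAO basis, at B3LYP-D3(BJ)/def2-SVP. Along the path, the transition state is central in both members.

The varied group stands on C4, and the bond to look at next is C5-C4. The share of its change in bond order that C5-C4 has made at the transition state of the 2-chlorophenyl member, 59%, is smaller than that at the transition state of the 1,3-dioxolan-2-yl member, 65%. The other new bond, C2-O8, joins the carbonyl oxygen to the furan. The share of its change in bond order that C2-O8 has made at the transition state of the 1,3-dioxolan-2-yl member, 38%, is smaller than that at the transition state of the 2-chlorophenyl member, 49%. Between the two new bonds, C5-C4 is further along than C2-O8 at the transition state of the 1,3-dioxolan-2-yl member.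

O8 stands at both C2-O8 and C4-O8. The charge on O8 at the transition state of the 2-chlorophenyl member, -0.46 e, is more positive than that at the transition state of the 1,3-dioxolan-2-yl member, -0.52 e. Among the carbons of the new bonds, the two members are about the same in the charge on C5, the charge on C2 and the charge on C4, all at the transition state.

At the end of the path, the reaction energy in electronic energy between the separate, relaxed molecules of the two sides at ωB97M-V/def2-TZVP//B3LYP-D3(BJ)/def2-SVP in the gas phase for the 2-chlorophenyl member, 1.1 kcal/mol, is higher than that for the 1,3-dioxolan-2-yl member, -3.2 kcal/mol. For comparison, the barrier in electronic energy above the separated molecules at B3LYP-D3(BJ)/def2-SVP in the gas phase for the 1,3-dioxolan-2-yl member, 15.2 kcal/mol, is lower than that for the 2-chlorophenyl member, 21.4 kcal/mol.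

Does the barrier go along with the progress of C2-O8 at the transition state?

In this pair the lower barrier in electronic energy above the separated molecules at ωB97M-V/def2-TZVP//B3LYP-D3(BJ)/def2-SVP in the gas phase goes with the smaller share of its change in bond order that C2-O8 has made at the transition state.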